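I want the groups on the reacting atoms, so I take the drawing: `[c:7]1([O:10][C:3]([CH:1]=[CH2:8])(C)C)c(OC)cc([c:5](C(Cc2ccc(OC)cc2)=O)[cH:2]1)O>>C1C(=[C:5]([C@H:2]([CH2:8][CH:1]=[C:3](C)C)[C:7](C=1OC)=[O:10])C(Cc1ccc(OC)cc1)=O)O`. C3 carries two methyl groups and sits between O10 and the vinyl unit of C1 and C8. O10 hangs on the ring carbon C7. C2 bears a hydrogen and lies between C7 and C5. C5 carries the acyl group, and the ring carbon next to it bears a hydroxyl group. The other ring neighbour of C7 bears a methoxy group.

Read left to right, the step is the Claisen rearrangement of an allyl aryl ether.

Now the bonds. C8-C2 forms. C3-O10 breaks. O10-C7 becomes a double bond, C1-C3 becomes a double bond, and C8-C1 turns into a single bond. In the product C2 holds its hydrogen and the new side chain, and C7 is a carbonyl carbon.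

What should that cost? The forecaster reasoned that breaking up the aromatic ring should cost energy. It reasoned that the tertiary centre at C3 should weaken C3-O10 and lower the barrier. The forecaster expected the methoxy group to help too. The forecaster pictured the tertiary centre letting the allyl fragment carry charge. It expected the breaking of C3-O10 to be further along than the making of C8-C2 in the transition state. Both bonds should be stretched there.

Now the geometry. I fix my reference lengths. The breaking bond shows C3-O10 at 1.46 Å at the path's reactant end. The forming bond shows C8-C2 at 1.57 Å at the product end. The structure in question has 2.17 Å for C8-C2 and 2.12 Å for C3-O10 at the transition state. The guess of 2.50 Å for C8-C2 proved 0.33 Å too long. On the other bond, the guess of 2.35 Å for C3-O10 came out 0.23 Å too long.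

Lengths alone are not enough for me. GFN2-xTB provided the bond orders, of Wiberg's kind. How far have the bonds changed? For the two drawn bonds I read a C8-C2 bond order of 0.34 in the transition state and a C3-O10 bond order of 0.26. The bond from the ring to oxygen appears as an O10-C7 bond order of 1.46. The three-carbon unit shows a C1-C3 bond order of 1.41 and a C8-C1 bond order of 1.48.

Now the height.

Both geometries and energies were taken from a neural network potential named OrbMol v2.

The measure is gas-phase electronic energy, from the minimum on the reactant side, unless said otherwise.

The climb comes out as a 32.2 kcal/mol barrier. The blind guess of 29.0 kcal/mol for the barrier ended up 3.2 kcal/mol too low. One question remains, where the step finishes, and here I get a reaction energy that comes to 6.3 kcal/mol from one end of the path to the other. One initial conformer underlies the barrier. The potential aims to copy ωB97M-V/def2-TZVPD. The energy of the saddle point was lowered by three tenths of a kcal/mol, a shift fitted to DFT on similar steps.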